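`N/[C:6]([C:5](=[O:2])[OH:8])=[CH:9]/O`

An amino group sits on C6 and a hydroxyl group on C9 in the step `N/[C:6]([C:5](=[O:2])[OH:8])=[CH:9]/O>>N[C:6](=[C:5]=[O:2])[CH:9](O)[OH:8]`, with the carboxylic acid carbon C5 bonded to C6 and one hydrogen on C9. The class of this step gathers steps that start from one molecule, drawn from two public data sets and recomputed alike, in each of which, as here, a carbon-oxygen bond forms, a carbon-oxygen bond breaks, a carbon-carbon single bond becomes a double bond and a carbon-carbon double bond becomes a single bond. In the steps of one class the same bonds change and the same ones share an atom; the members have at most 10 non-hydrogen atoms. The reactant is an acrylic acid whose carbon-carbon double bond runs from C6 to C9, with the amino group on the alkene carbon next to the acid group and the hydroxyl group on the other alkene carbon, as an enol. At C5 sit two oxygens: O2, the carbonyl oxygen, and O8, the oxygen of the acid hydroxyl group. That hydroxyl group passes from C5 to C9. The C5-O8 bond breaks and the C9-O8 bond forms. C6-C9 drops to a single bond, and C5-C6 rises to a double bond. At the saddle point C5, C6, C9 and O8 form a four-membered ring, and O2 lies outside it. The product is a ketene, with C5 doubly bonded to both C6 and O2, and its saturated carbon C9 bears two hydroxyl groups and one hydrogen, the hydrate form of an aldehyde. Geometries from B3LYP-D3(BJ)/def2-SVP; on them electronic energies in the gas phase, barriers from the minimum at the reactant end of the path. At B3LYP-D3(BJ)/def2-SVP this step's barrier is 64.6 kcal/mol, at ωB97M-V/def2-TZVP 62.5 kcal/mol: a move by -2.1 kcal/mol. That move has a median of +0.7 kcal/mol in its class (302 steps computed alike) and runs from -1.5 kcal/mol to +4.4 kcal/mol in eight of ten: this step lies under the lower end of that span. The class's median move, +0.7 kcal/mol, is smaller than the allowance: on a next step of this class computed alike it is the allowance that counts: 3.7 kcal/mol around the barrier at B3LYP-D3(BJ)/def2-SVP with the median added, as in eight of ten or more of these steps. If nothing is added, this step's barrier at B3LYP-D3(BJ)/def2-SVP is 2.1 kcal/mol off the one at ωB97M-V/def2-TZVP; adding the median gives 65.3 kcal/mol and leaves 2.8 kcal/mol: within the allowance; for this one step adding the median widens the miss; that allowance is the span's longer side from the median: a step can lie beyond the end nearer the median and within the allowance. The 302 steps counted include this step.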